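`C1CC[CH:1]=[N+:4]([O-:8])C1.COC(=O)OC[C:9]#[CH:7]`

Let us put on the board the ring in which the bonds change: five atoms, with C1, N4 and O8 from one partner and C7 and C9 from the other. The reaction as drawn is `C1CC[CH:1]=[N+:4]([O-:8])C1.COC(=O)OC[C:9]#[CH:7]>>COC(=O)OC[C:9]1=[CH:7][C@H:1]2CCCC[N:4]2[O:8]1`. As drawn, from left to right, this step is a 1,3-dipolar cycloaddition of a nitrone to an alkyne.

Take the left-hand partner, `[O-:8][N+:4]1=[CH:1]CCCC1`. We see a six-membered ring that holds C1 and N4, joined by a double bond. C1 carries one hydrogen, N4 carries a formal positive charge, and O8 sits on N4 with a formal negative charge. The other partner, `[CH:7]#[C:9]COC(=O)OC`, has the triple bond C7-C9. C7 is the terminal carbon with its hydrogen. C9 carries a methylene group, and through the oxygen on that methylene, the methyl carbonate group.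

Now we read across the arrow to `COC(=O)OC[C:9]1=[CH:7][C@H:1]2CCCC[N:4]2[O:8]1`. Two bonds form: C1-C7 and O8-C9. So C1 joins C7 and O8 joins C9, which places the side chain on the carbon next to O8. C1-N4 drops to a single bond, C7-C9 stands as a double bond in the new ring, and neither N4 nor O8 carries a formal charge any more. C1 is now a stereocentre, and the new ring shares C1-N4 with the old six-membered ring.

The drawing leaves two things open: a height and a place on the path. For the path itself, the level is B3LYP-D3(BJ)/def2-SVP in the gas phase, the energies are given in electronic energy and a barrier is counted from the complex of the two partners, unless something else is named. By bond order is meant the Wiberg bond order in the IAO basis. We keep our eyes on C1 and C7, and on O8 and C9. In the calculation, 26% into the stretch of the path in which the bonds change, the electronic energy at B3LYP-D3(BJ)/def2-SVP in the gas phase stands at 14.9 kcal/mol above the complex of the two partners; C1-C7 is 2.36 Å long (bond order 0.17), O8-C9 is 2.29 Å long (0.15).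

Where does the transition state lie? On the computed path, the transition state comes at 44% of the stretch of the path in which the bonds change. How high does it stand? The climb comes out as a 17.9 kcal/mol barrier at B3LYP-D3(BJ)/def2-SVP in the gas phase, in electronic energy, above the complex of the two partners, and beside it stands a 19.1 kcal/mol barrier at ωB97M-V/def2-TZVP//B3LYP-D3(BJ)/def2-SVP in the gas phase, in electronic energy, above the complex of the two partners. The path runs in one stage. How far have the two forming bonds come at the transition state? Early or late is judged here by the bond orders: on average the two forming bonds have come 34% of their way at the transition state (early under 40%, late over 60%), which makes it early; the place on the way, in per cent of the stretch, is a second measure.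

Back on the board, we turn again to C1-C7 and O8-C9. On the same path, 76% into the stretch of the path in which the bonds change, the electronic energy at B3LYP-D3(BJ)/def2-SVP in the gas phase stands at 0.8 kcal/mol above the complex of the two partners; C1-C7 is 1.73 Å long (bond order 0.83), O8-C9 is 1.75 Å long (0.73). From the point at 76% of that stretch the energy has 37.2 kcal/mol yet to fall to the minimum at the product end of the path. For the step as drawn, the calculation gives a -36.4 kcal/mol reaction energy at B3LYP-D3(BJ)/def2-SVP in the gas phase, in electronic energy, between the minima at the two ends of the path.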